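`C/[CH:9]=[CH:7]/[CH2:2][Se@:4](C)=[O:3]`

As drawn, one methyl group sits on C9 and another on Se4 in `C/[CH:9]=[CH:7]/[CH2:2][Se@:4](C)=[O:3]>>C[C@@H:9]([CH:7]=[CH2:2])[O:3][Se:4]C`. As drawn, from left to right, this step is a [2,3]-sigmatropic rearrangement of an allylic sulfoxide or selenoxide (the Mislow-Evans type). The reactant is an allylic selenoxide: a chain of C9, C7 and C2 has its double bond between C9 and C7, its methylene end C2 is bonded to Se4, and Se4 bears O3 through a double bond. The double bond of the chain is drawn trans, and Se4 is drawn as a stereocentre. The product is a selenenate ester in which C9 bears a terminal vinyl group made up of C7 and C2. On the product side the C9-O3 bond is new, and C2-Se4 is gone. C7-C2 rises to a double bond, C9-C7 drops to a single bond, and Se4-O3 drops to a single bond. In the product C9 is drawn as a stereocentre. At the transition state the reacting atoms form a ring of five atoms. By reaction energy is meant the difference between the reactant and the product, each at its lowest located minimum; both levels are run on one set of geometries, from B3LYP-D3(BJ)/def2-SVP; all energies are electronic energies in the gas phase. The reaction energy of this step is -17.6 kcal/mol at B3LYP-D3(BJ)/def2-SVP, -10.8 kcal/mol at B3LYP-D3(BJ)/def2-TZVP; that is a shift of +6.8 kcal/mol. Within the class, over 139 counted steps, the median shift is +11.6 kcal/mol, with eight of ten between +6.5 kcal/mol and +13.0 kcal/mol; among those counted, this step lies inside that span. For a further step of this class, the estimate of the reaction energy at B3LYP-D3(BJ)/def2-TZVP is the value at B3LYP-D3(BJ)/def2-SVP plus 11.6 kcal/mol, allowing 5.1 kcal/mol, that span's farthest reach from its median; that margin is on the change of level alone. This step by the rule: -17.6 kcal/mol plus 11.6 kcal/mol comes to -6.0 kcal/mol; the value computed at B3LYP-D3(BJ)/def2-TZVP is -10.8 kcal/mol; the difference, 4.8 kcal/mol, is inside the margin.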